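In `CC(C)[C:9](C(C)C)([SiH3:3])[C:7]#[N:8]>>CC(C)[C:9](C(C)C)=[C:7]=[N:8][SiH3:3]`, Si3-N8 has to be made and Si3-C9 has to be broken. What else has to happen, going by the drawing alone? On the left, C9 carries two isopropyl groups, the silyl group and the cyano group, whose carbon C7 is tied to N8 by a triple bond. On the right, the silyl group is bonded to N8, and C9, C7 and N8 form a chain joined by two double bonds. C9-C7 rises to a double bond, and C7-N8 drops to a double bond. The step drawn here, read from left to right, is a 1,3 shift of silicon from carbon to nitrogen in alpha-silyl nitriles.

A drawing holds no energies. What has to be known? How high is the saddle point between these two minima, how far apart do the two ends lie, and what becomes of each number when the level of theory is exchanged? The saddle point and the minima on both sides were optimised at B3LYP-D3(BJ)/def2-SVP, and every other level here is a single point on those geometries. What follows is electronic energy at B3LYP-D3(BJ)/def2-SVP in the gas phase, with each barrier counted from the reactant at its lowest located minimum, wherever nothing else is named.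

Begin with the level that gave the structures. The calculation finds a barrier of 50.4 kcal/mol above the reactant at its lowest located minimum, in electronic energy at B3LYP-D3(BJ)/def2-SVP in the gas phase. And the two ends? The step carries a reaction energy that comes to 4.2 kcal/mol between the reactant and the product, each at its lowest located minimum, in electronic energy at B3LYP-D3(BJ)/def2-SVP in the gas phase.

What becomes of these two numbers when the basis set is exchanged and the structures stay untouched? Take B3LYP-D3(BJ)/6-31G(d) next. Single points on those geometries yield a barrier of 50.4 kcal/mol above the reactant at its lowest located minimum, in electronic energy at B3LYP-D3(BJ)/6-31G(d)//B3LYP-D3(BJ)/def2-SVP in the gas phase. For the two ends they bring a reaction energy that comes to 5.8 kcal/mol between the reactant and the product, each at its lowest located minimum, in electronic energy at B3LYP-D3(BJ)/6-31G(d)//B3LYP-D3(BJ)/def2-SVP in the gas phase. How far does that barrier stand from the one at the geometry's own level? Set against B3LYP-D3(BJ)/def2-SVP, B3LYP-D3(BJ)/6-31G(d)//B3LYP-D3(BJ)/def2-SVP moves the barrier, counted from the reactant at its lowest located minimum, by 0.0 kcal/mol: the two values count as about the same; both barriers are in electronic energy in the gas phase.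

One basis set remains to be checked, in B3LYP-D3(BJ)/def2-TZVP, and the same questions apply. Single points on the same geometries yield a barrier of 48.3 kcal/mol above the reactant at its lowest located minimum, in electronic energy at B3LYP-D3(BJ)/def2-TZVP//B3LYP-D3(BJ)/def2-SVP in the gas phase. For the two ends there is a reaction energy that comes to 2.6 kcal/mol between the reactant and the product, each at its lowest located minimum, in electronic energy at B3LYP-D3(BJ)/def2-TZVP//B3LYP-D3(BJ)/def2-SVP in the gas phase. And the distance from the geometry's own level? Set against B3LYP-D3(BJ)/def2-SVP, B3LYP-D3(BJ)/def2-TZVP//B3LYP-D3(BJ)/def2-SVP lowers the barrier, counted from the reactant at its lowest located minimum, by 2.1 kcal/mol; both barriers are in electronic energy in the gas phase.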